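Let us start at the board with the reaction as drawn: `CC(=O)/[CH:2]=[N+:8](/C)[O-:4].CCS(=O)(=O)[C:3]#[N:1]>>CCS(=O)(=O)[C:3]1=[N:1][C@@H:2](C(C)=O)[N:8](C)[O:4]1`. On the left, C2 carries an acetyl group and one hydrogen and is double-bonded to N8. N8 carries a methyl group and O4, with the positive formal charge on N8 and the negative one on O4. In the other reactant, C3 carries an ethylsulfonyl group and is triple-bonded to N1.

As drawn, from left to right, this step is a 1,3-dipolar cycloaddition of a nitrone to a cyano group.

We mark C2-N1 and O4-C3 as the two bonds that form. In the drawn product, C3, N1, C2, N8 and O4 make a ring of five atoms, C2-N8 drops to a single bond and N1-C3 drops to a double bond. How high is the barrier of this step? And when we quote one number for one saddle point, from where do we count, and with which method?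

We need a convention for the energies. Here the level is ωB97M-V/def2-TZVP//B3LYP-D3(BJ)/def2-SVP in the gas phase, energies are told in electronic energy and a barrier is measured from the separated molecules, save where something else is named. The calculation gives the step a barrier that comes to 8.4 kcal/mol above the separated molecules, in electronic energy at ωB97M-V/def2-TZVP//B3LYP-D3(BJ)/def2-SVP in the gas phase.

Now the starting point. The two partners can also begin from the complex that they form, and that count gives a barrier that comes to 17.4 kcal/mol above the complex of the two partners, in electronic energy at ωB97M-V/def2-TZVP//B3LYP-D3(BJ)/def2-SVP in the gas phase. How far apart do the two zeros lie? Counted from the complex of the two partners the barrier in electronic energy at B3LYP-D3(BJ)/def2-SVP in the gas phase is 12.9 kcal/mol higher than counted from the separated molecules. The depth of the complex is no sharp number here: in a double-zeta basis close partners borrow each other's basis functions, and that lowers both the complex and the transition state by a few kcal/mol against the separated molecules.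

Next we leave the geometries alone and vary only the energy evaluation. Side by side, the barrier in electronic energy above the separated molecules in the gas phase, always with the saddle point and the minima on both sides as optimised at B3LYP-D3(BJ)/def2-SVP, comes to 3.9 kcal/mol at B3LYP-D3(BJ)/def2-SVP, 5.9 kcal/mol at M06-2X/6-311+G(d,p), 2.3 kcal/mol at PBE0-D3(BJ)/def2-SVP, 6.1 kcal/mol at ωB97X-D/def2-SVP and 8.4 kcal/mol at ωB97M-V/def2-TZVP. We take the shifts one at a time. For the first, with B3LYP-D3(BJ)/def2-SVP as the reference, M06-2X/6-311+G(d,p)//B3LYP-D3(BJ)/def2-SVP gives a barrier, counted from the separated molecules, that is 2.0 kcal/mol higher, in electronic energy in the gas phase. Moving on, with B3LYP-D3(BJ)/def2-SVP as the reference, PBE0-D3(BJ)/def2-SVP//B3LYP-D3(BJ)/def2-SVP gives a barrier, counted from the separated molecules, that is 1.6 kcal/mol lower, in electronic energy in the gas phase. Then, with B3LYP-D3(BJ)/def2-SVP as the reference, ωB97X-D/def2-SVP//B3LYP-D3(BJ)/def2-SVP gives a barrier, counted from the separated molecules, that is 2.2 kcal/mol higher, in electronic energy in the gas phase.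

What happens to the count when a continuum surrounds the molecules? The barrier, counted from the separated molecules, rises by 1.2 kcal/mol on the way from the gas phase into a conductor-like polarizable continuum model of toluene, at B3LYP-D3(BJ)/def2-SVP, in electronic energy. Beside that, the barrier, counted from the separated molecules, moves by 0.9 kcal/mol on the way from the gas phase into the SMD (solvation model based on density) continuum model of toluene, at B3LYP-D3(BJ)/def2-SVP, in electronic energy: the two values count as about the same. We turn to the second solvent, where the barrier, counted from the separated molecules, rises by 1.9 kcal/mol on the way from the gas phase into a conductor-like polarizable continuum model of acetonitrile, at B3LYP-D3(BJ)/def2-SVP, in electronic energy. Alongside it, the barrier, counted from the separated molecules, moves by 0.4 kcal/mol on the way from the gas phase into the SMD (solvation model based on density) continuum model of acetonitrile, at B3LYP-D3(BJ)/def2-SVP, in electronic energy: the two values count as about the same.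

Where does the step lead?

The path ends with a reaction energy of -14.4 kcal/mol between the minima at the two ends of the path, in electronic energy at B3LYP-D3(BJ)/def2-SVP in the gas phase.

The step shows a reaction energy of -19.7 kcal/mol between the minima at the two ends of the path, in electronic energy at ωB97M-V/def2-TZVP//B3LYP-D3(BJ)/def2-SVP in the gas phase.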